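What can be read off the drawings alone? In both members the diene is `C[C:9]1=[CH:4][CH:3]=[CH:1]C1`, a ring of five carbons whose diene ends are C1 and C9; C9 bears a methyl group and C1 only hydrogen. The partner is an aldehyde, `C[CH:8]=[O:5]` in the methyl member and `[O:5]=[CH:8]C(F)(F)F` in the trifluoromethyl member. The group that is exchanged stands on C8, an atom that itself receives a new bond: C1-C8 forms, and C9-O5 forms beside it. Written out with labels, the methyl case is `C[C:9]1=[CH:4][CH:3]=[CH:1]C1.C[CH:8]=[O:5]>>C[C@@:9]12C[C@@H:1]([CH:3]=[CH:4]1)[C@H:8](C)[O:5]2`. Both paths are exo, and the reacting atoms make a ring of six at the saddle point.

What would one say without any number? The forecaster reasoned that a carbonyl group is a reluctant partner unless its carbon is made short of electrons. It reasoned that electrons would flow from the diene to the carbonyl group. A methyl group on C8 was expected to push density into the carbonyl group and leave it a poor acceptor. Three fluorines were expected to pull density away from C8, and the forecaster expected the trifluoromethyl member to have the lower barrier by a clear margin.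

What has to be fixed before an energy means anything? The convention: the level is ωB97M-V/def2-TZVP//B3LYP-D3(BJ)/def2-SVP in the gas phase and the energies are given in electronic energy, unless something else is named; a barrier is counted from the separated molecules. On the order of the two members, the blind forecast that the trifluoromethyl member would have the lower barrier holds: the barrier in electronic energy above the separated molecules at ωB97M-V/def2-TZVP//B3LYP-D3(BJ)/def2-SVP in the gas phase for the methyl member, 19.5 kcal/mol, is higher than that for the trifluoromethyl member, 8.6 kcal/mol. How wide is the separation? In the calculation, the barrier in electronic energy above the separated molecules at ωB97M-V/def2-TZVP//B3LYP-D3(BJ)/def2-SVP in the gas phase of the trifluoromethyl member lies 10.9 kcal/mol below that of the methyl member. The blind forecast of 7.0 kcal/mol for the gap by which the trifluoromethyl member would lie below the other, both barriers taken in electronic energy above the separated molecules at ωB97M-V/def2-TZVP//B3LYP-D3(BJ)/def2-SVP in the gas phase, came out 3.9 kcal/mol too small.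

Now the transition states, bond by bond, and again a convention is needed: the bond orders are of Wiberg's kind, in the IAO basis, at B3LYP-D3(BJ)/def2-SVP. The exchanged group stands on C8. The bond to ask about at once is C1-C8. For the methyl member, C1-C8 is further along than C9-O5 at the transition state of the methyl member; for its counterpart, at the transition state of the trifluoromethyl member, C1-C8 is further along than C9-O5. Where do the two saddle points coincide? The computed bond orders say that the two members are about the same in the mean share of their change in bond order that the two forming bonds have made and the share of its change in bond order that C1-C8 has made, all at the transition state. That leaves the bond at the oxygen end, where the share of its change in bond order that C9-O5 has made at the transition state of the methyl member, 34%, is larger than that at the transition state of the trifluoromethyl member, 27%. How evenly do the bonds change? Here the synchronicity at the transition state of the methyl member, 0.76, is larger than that at the transition state of the trifluoromethyl member, 0.68. Where does each step end? On the product side, the reaction energy in electronic energy between the separate, relaxed molecules of the two sides at ωB97M-V/def2-TZVP//B3LYP-D3(BJ)/def2-SVP in the gas phase for the trifluoromethyl member, -23.3 kcal/mol, is lower than that for the methyl member, -13.0 kcal/mol. What remains of the separation when the energies come from the geometry's own method? There, the barrier in electronic energy above the separated molecules at B3LYP-D3(BJ)/def2-SVP in the gas phase for the trifluoromethyl member, 4.1 kcal/mol, is lower than that for the methyl member, 16.2 kcal/mol.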